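`C/[N+:6]([CH2-:8])=[CH:5]/C.CO[CH:4]=[CH2:3]>>CO[C@H:4]1[C@H:5](C)[N:6](C)[CH2:8][CH2:3]1`

`C/[N+:6]([CH2-:8])=[CH:5]/C.FC(F)(F)[CH:4]=[CH2:3]>>C[N:6]1[CH2:8][CH2:3][C@@H:4](C(F)(F)F)[C@@H:5]1C`

One class holds both reactions shown: taken from left to right as drawn, either one is a 1,3-dipolar cycloaddition of an azomethine ylide to an alkene.

Both left-hand sides hold the same azomethine ylide: N6 carries a positive formal charge, a methyl group and a double bond to C5, C5 carries a methyl group, and the methylene carbon C8 on N6 carries the negative formal charge. Beside the ylide stands a terminal alkene, with C3 as its unsubstituted end and C4 as its substituted end. In the methoxy member, C4 bears a methoxy group, joined through oxygen; in the trifluoromethyl member, C4 bears a trifluoromethyl group, joined through carbon. Each right-hand side is a single neutral molecule with a saturated ring of five atoms: N6, C8, C3, C4 and C5. In both reactions, the right-hand side has two bonds that the left-hand side lacks, C5-C4 and C8-C3. Of the bonds on the left-hand side, none is gone as drawn. C5-N6 drops to a single bond, and C4-C3 drops to a single bond; the formal charges on N6 and C8 are gone. The one group changed from member to member is the substituent on C4. On each side it stands directly on an atom whose bonds change: on the left on a carbon of the double bond C4-C3, on the right on a ring carbon bonded to C3 and C5.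

Right-hand side less left-hand side, taken between the separate, relaxed molecules of the two sides: that is either member's reaction energy; the same structures, those optimised at B3LYP-D3(BJ)/def2-SVP, are used at both levels; the four reaction energies are electronic energies, computed for the gas phase; lower means further towards the negative; at 1.0 kcal/mol or less apart, two reaction energies are too close to call. The methoxy member's reaction energy at B3LYP-D3(BJ)/def2-SVP amounts to -63.3 kcal/mol, the trifluoromethyl member's to -72.5 kcal/mol: a difference of 9.2 kcal/mol, and the trifluoromethyl member lies lower. The reaction energies at ωB97M-V/def2-TZVP are -68.4 kcal/mol (the methoxy member) and -76.5 kcal/mol (the trifluoromethyl member); the difference comes to 8.1 kcal/mol, and the lower value belongs to the trifluoromethyl member. On paper, the trifluoromethyl member's reaction forwards and the methoxy member's backwards add up to an exchange, whose energy is the trifluoromethyl member's reaction energy less the methoxy member's. The step from B3LYP-D3(BJ)/def2-SVP to ωB97M-V/def2-TZVP changes the reaction energy of the methoxy member by -5.1 kcal/mol and that of the trifluoromethyl member by -4.0 kcal/mol; the difference reads -9.2 kcal/mol at B3LYP-D3(BJ)/def2-SVP and -8.1 kcal/mol at ωB97M-V/def2-TZVP and so changes by 1.1 kcal/mol. For 603 counted pairs from 487 reactions of the class, 0.8 kcal/mol is the median size of a difference's change, 6.5 kcal/mol that of a reaction energy's shift; in eight pairs out of ten the change is 1.4 kcal/mol or less; of 488 pairs with a lower member at B3LYP-D3(BJ)/def2-SVP, that member is still the lower at ωB97M-V/def2-TZVP in 442, the other one in 2, and the call is too close in 44; this pair is one of the pairs counted for the class. In the case of one more pair from this class, take the difference as it stands at B3LYP-D3(BJ)/def2-SVP and use that value at ωB97M-V/def2-TZVP: eight pairs out of ten stay within 1.4 kcal/mol; the lower member stays the lower in 442 of 488 pairs that can be ranked; single reaction energies are shifted at least twice as much, 6.5 kcal/mol against 0.8 kcal/mol in the median; agreement between the two settings is counted; the accuracy of either level is a separate matter. This pair's own difference changes by 1.1 kcal/mol between the two settings, within the rule's 1.4 kcal/mol; the trifluoromethyl member stays the lower member, at B3LYP-D3(BJ)/def2-SVP and at ωB97M-V/def2-TZVP.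

How often such an estimate holds was counted on some computed cases of the class; for further cases it may hold less often.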